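Here is the step as drawn, and you read it from the groups around its reacting atoms: `C[C@]1(C2CC2)C[C@@H:3]2[N:8]=[N:6][C@H:9]1[CH:5]=[N:1]2>>C[C@]1(C2CC2)C[CH:3]=[N:1][CH:5]=[CH:9]1.[N:6]#[N:8]`. The step drawn here, read from left to right, is a retro-Diels-Alder loss of dinitrogen from the bicyclic adduct of an azine and an alkene.

What do you find at the reacting carbons? C9 carries one hydrogen, and its neighbours are N6, C5 and a ring carbon bearing a methyl group and a cyclopropyl group. C3 also carries one hydrogen, and its neighbours are N8, N1 and the methylene group attached to that same substituted carbon. What stands on the left side? One bicyclic molecule. What links C3 and C9 in it? Three bridges of two atoms each: N8 and N6 joined by a double bond, N1 and C5 joined by a double bond, and the methylene group with the substituted carbon. And on the right? You have two molecules. One is dinitrogen, made of N6 and N8. The other is a six-membered ring with one nitrogen atom in it. Which bonds are gone? Two break, C9-N6 and N8-C3. And what is new on the right? N6-N8 rises to a triple bond. C3-N1 rises to a double bond, C9-C5 rises to a double bond, and N1-C5 drops to a single bond.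

By reaction energy is meant the difference between the separate, relaxed molecules of the two sides; electronic energies in the gas phase are used throughout; only the level of the energy changes: the geometries are those of B3LYP-D3(BJ)/def2-SVP. From B3LYP-D3(BJ)/def2-SVP to ωB97M-V/def2-TZVP this step's reaction energy goes from -31.0 kcal/mol to -34.2 kcal/mol; that is a shift of -3.2 kcal/mol. Over 538 counted steps of this class, the shift has its median at -3.1 kcal/mol; -3.6 kcal/mol to -2.4 kcal/mol holds eight of ten; among those counted, this step lies inside that span. With a further step of this class in hand, take 3.1 kcal/mol off its reaction energy at B3LYP-D3(BJ)/def2-SVP to estimate the one at ωB97M-V/def2-TZVP, allowing 0.7 kcal/mol, as far as that span reaches from the median; the margin is on the shift between the two levels alone, not on how accurate either level is. On this step: -31.0 kcal/mol less 3.1 kcal/mol gives -34.1 kcal/mol; at ωB97M-V/def2-TZVP the calculation gives -34.2 kcal/mol; 0.1 kcal/mol apart, inside the margin.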